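`[N-:6]=[N+:2]=[O:9].CC(C)/[CH:8]=[CH:4]\C`

An isopropyl group sits on C8 and a methyl group on C4, the two carbons of the cis double bond in the alkene of `[N-:6]=[N+:2]=[O:9].CC(C)/[CH:8]=[CH:4]\C>>CC(C)[C@H:8]1[O:9][N:2]=[N:6][C@H:4]1C`. As drawn, from left to right, this step is a 1,3-dipolar cycloaddition of nitrous oxide to an alkene.

What else do the two alkene carbons carry? Each bears one hydrogen.

What is the other molecule on the left side? Nitrous oxide is a chain of three atoms, N6, N2 and O9, with a negative formal charge on the end nitrogen N6, a positive formal charge on the central N2, and O9 doubly bonded to N2.

What stands on the right side? One molecule with a five-membered ring, running C8, O9, N2, N6, C4, with a double bond between the two nitrogens and no formal charge. C8 and C4 are stereocentres as drawn.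

Which bonds are new? O9-C8 forms at the carbon with the isopropyl group, and N6-C4 forms at the carbon with the methyl group.

What is gone from the left side? O9-N2 drops to a single bond, and C8-C4 drops to a single bond.

Reaction energies are differences between the separate, relaxed molecules of the two sides; the energies are electronic, in the gas phase; one set of geometries, optimised at B3LYP-D3(BJ)/def2-SVP, serves both levels. This step's reaction energy reads -9.1 kcal/mol at B3LYP-D3(BJ)/def2-SVP and -4.8 kcal/mol at B3LYP-D3(BJ)/def2-TZVP; that is a shift of +4.3 kcal/mol. In this class, with 284 steps counted, shifts run from +3.4 kcal/mol to +4.7 kcal/mol in eight cases of ten, with a median of +4.0 kcal/mol; this step is among those counted and lies inside that span. On a further step of the class, the reaction energy at B3LYP-D3(BJ)/def2-TZVP is estimated as the one at B3LYP-D3(BJ)/def2-SVP plus 4.0 kcal/mol, with a margin of 0.7 kcal/mol, as far as that span reaches from the median; the margin is on the shift between the two levels alone, not on how accurate either level is. This step by the rule: -9.1 kcal/mol plus 4.0 kcal/mol comes to -5.1 kcal/mol; the calculation at B3LYP-D3(BJ)/def2-TZVP has -4.8 kcal/mol, a gap of 0.3 kcal/mol, inside the margin; if the 4.0 kcal/mol is left out, the gap comes to 4.3 kcal/mol. B3LYP-D3(BJ)/def2-TZVP puts this step's reaction energy too high: on the same geometries ωB97M-V/def2-TZVP gives -13.9 kcal/mol.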